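Start with what sits on the reacting atoms, in the reaction as drawn: `[CH3:7][OH:3].C[C:2](C)=[N:5]c1c(F)c(F)c(F)c(F)c1F>>[CH2:7]=[O:3].C[CH:2](C)[NH:5]c1c(F)c(F)c(F)c(F)c1F`. The step drawn here, read from left to right, is an uncatalysed transfer of two hydrogens from an alcohol to an imine.

What do you see on the left? The alcohol is methanol, `[CH3:7][OH:3]`, with one carbon, C7, and one oxygen, O3. C7 carries three hydrogens, and one of them is named H7. O3 carries the hydroxyl hydrogen, H3. The imine is `C[C:2](C)=[N:5]c1c(F)c(F)c(F)c(F)c1F`. Its carbon, C2, bears two methyl groups beside the double bond to N5, and it carries no hydrogen. N5 carries no hydrogen either; its one substituent is an aromatic ring of six carbons. One ring carbon is joined to N5, and each of the other five bears a fluorine, so two fluorines sit on the ring carbons next to the one on N5.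

Where does each named hydrogen go? Follow the labels. H7 passes from carbon to carbon: H7-C7 breaks and H7-C2 forms. H3 passes from oxygen to nitrogen: O3-H3 breaks and H3-N5 forms. What happens to the bonds between the heavy atoms? C7-O3 rises to a double bond, and C2-N5 drops to a single bond. No new bond joins a heavy atom of the alcohol to a heavy atom of the imine.

What comes out on the right? One product is formaldehyde, `[CH2:7]=[O:3]`, in which C7 keeps its other two hydrogens. The other is the amine `C[CH:2](C)[NH:5]c1c(F)c(F)c(F)c(F)c1F`, in which C2 now bears the former H7 and N5 now bears the former H3.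

Electronic energies in the gas phase, barriers from the separated molecules; both levels on geometries from B3LYP-D3(BJ)/def2-SVP. This step's barrier reads 23.5 kcal/mol at B3LYP-D3(BJ)/def2-SVP and 30.6 kcal/mol at B3LYP-D3(BJ)/def2-TZVP, a move by +7.1 kcal/mol. The class's own record, 50 steps computed alike: a median move of +5.7 kcal/mol, eight of ten from +5.0 kcal/mol to +6.8 kcal/mol: this step lies over the upper end of that span. For a next step of this class computed alike: add the class's median to the barrier at B3LYP-D3(BJ)/def2-SVP and allow for 1.1 kcal/mol: in eight of ten or more of these steps the sum lay that near the barrier at B3LYP-D3(BJ)/def2-TZVP. For this step the sum is 29.2 kcal/mol and the barrier at B3LYP-D3(BJ)/def2-TZVP 30.6 kcal/mol: 1.4 kcal/mol apart, outside the allowance; taken as it is, the barrier at B3LYP-D3(BJ)/def2-SVP misses that at B3LYP-D3(BJ)/def2-TZVP by 7.1 kcal/mol; this step is one of the 50 steps counted.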